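I begin with what the forecaster had. It had the structures and the bonds that change. It had no number from the calculation. So I look at the drawing first: `C(c1ccc(cc1)F)O[C:6]1[CH:2]=[CH:4][C@@H](O)[C@@H](C1)O.[CH:3](=[CH2:1])C#N>>c1(CO[C@:6]2(C[C@H]([C@H](O)[CH:4]=[CH:2]2)O)[CH2:1][CH:3]C#N)ccc(cc1)F`. C6 is the radical carbon on the left, and it bears the ether oxygen. C6-C1 forms. C1-C3 turns into a single bond. C3 carries the cyano group, and it is the radical carbon on the right. In kind, the step is an addition of a carbon radical to an alkene with an acceptor group.

Now the forecaster's reasoning. The forecaster pictured a radical spread over C6 and C4. It reasoned that the ether oxygen would stabilise this radical further. It reasoned that addition would give up this stabilisation and that this would raise the barrier. The forecaster argued that the oxygen would make the radical electron-rich and the cyano group would make the alkene electron-poor. Charge transfer from the ring to the alkene should then stabilise the transition state. Attack at the unsubstituted C1 should also lower the barrier. Against this, C6 would become a quaternary centre, and the ring would have to pyramidalise there. That should cost something. The forecaster reasoned that partners held together would lose their weak binding on reaching the transition state. Free energy corrections should add a little more. For C6-C1, the stabilised radical should shorten the separation at the transition state. Polar assistance and the substitution at C6 should keep it long.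

I turn to the calculation. The zero is the partners' complex, in gas-phase free energy (low modes treated after Grimme, 1 atm and 298 K). Behind the coordinates and energies stands OrbMol v2, a neural network potential.

How high is the climb? I write down a barrier that comes to 17.6 kcal/mol. The blind guess of 14.0 kcal/mol for the barrier ended up 3.6 kcal/mol too low. The start is one located arrangement of the partners, in one conformer, which need not be the lowest.

What about the energy balance of the step? The calculation yields a reaction energy of -3.5 kcal/mol between the path's two minima.

I go through the bonds one at a time. The acrylonitrile part shows a C1-C3 length of 1.33 Å at the path's start, then C1-C3 measuring 1.37 Å at the saddle and C1-C3 measuring 1.49 Å in the path's last minimum. The ring comes next. The bond from C6 into the ring has C2-C6 of length 1.38 Å in the path's first minimum, then C2-C6 measuring 1.45 Å at the transition state and C2-C6 measuring 1.51 Å at the end of the path. Its neighbour has C4-C2 measuring 1.39 Å at the reactant end, then C4-C2 measuring 1.34 Å at the transition state and C4-C2 measuring 1.32 Å at the path's end.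

Now the new bond. The product has C6-C1 at 1.55 Å at the end of the path. The computed saddle point shows a C6-C1 length of 2.14 Å in the transition structure. The forecast of 2.24 Å for C6-C1 was 0.10 Å too long. The potential imitates ωB97M-V/def2-TZVPD.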